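Two bonds have to be made in the step `C/[CH:8]=[N+:9]1/CCC(=O)[N-:1]1.C[N:6]=[CH2:7]>>C[C@@H:8]1[N:9]2CCC(=O)[N:1]2[CH2:7][N:6]1C`: C8-N6 and N1-C7. No bond is lost outright. C8-N9 drops to a single bond, and N6-C7 drops to a single bond.

The step drawn here, read from left to right, is a 1,3-dipolar cycloaddition of an azomethine imine to an imine. Partner A is `C/[CH:8]=[N+:9]1/CCC(=O)[N-:1]1`, which bears N1, C8 and N9, and partner B is `[CH2:7]=[N:6]C`, which bears N6 and C7.

Partner A holds a five-membered ring. Within that ring, N9 carries a formal positive charge, while N1 carries a formal negative charge and is bonded to the carbonyl carbon. C8 lies outside the ring and bears a methyl group and a hydrogen. In partner B, N6 bears a methyl group and C7 is a methylene end. The product has a second five-membered ring, built from C8, N9, N1, C7 and N6.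

Several questions are open. Do the two new bonds arise in a single event, or does an intermediate separate them? Which of them has come further at the saddle point? Which partner gives up electrons?

The path runs in one stage. The saddle point has a single imaginary frequency of 436i cm-1, and of the stretching of the two forming bonds in the imaginary mode, C8-N6 makes up 87%. The optimised transition state is endo, with lengths of 1.94 Å for C8-N6 and 2.26 Å for N1-C7 at the transition state. For comparison, the calculation has C8-N6 at 1.47 Å at the product end of the path and N1-C7 at 1.45 Å.

Bond orders carry the same inquiry further. Charges are IAO charges and bond orders are Wiberg bond orders in the IAO basis, at B3LYP-D3(BJ)/def2-SVP. The bond order of C8-N6 at the transition state, 0.45, is larger than that of N1-C7, 0.29. The two bonds drawn double in the reactants stand at a bond order of 1.33 for C8-N9 at the transition state and a bond order of 1.59 for N6-C7. C8-N6 has covered 45% of the way to its product bond order, and N1-C7 has covered 28% of the way to its product bond order. As for the sequence, along the path C8-N6 changes before N1-C7.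

Where between reactants and product does this point lie? On average the two forming bonds stand at 37% of their change in bond order at the transition state, and this is an early transition state. The electron flow between the two molecules can be read from their charges: partner B has given up 0.03 e of charge at the transition state, and partner A has taken up 0.03 e of charge at the transition state.

How high is the climb to this point, and where does the step end? The setting, unless another is named: electronic energy with zero-point energy, ωB97M-V/def2-TZVP//B3LYP-D3(BJ)/def2-SVP, the gas phase, with a barrier measured from the separated molecules. The calculation gives a barrier of 11.6 kcal/mol at ωB97M-V/def2-TZVP//B3LYP-D3(BJ)/def2-SVP in the gas phase, in electronic energy with zero-point energy, above the separated molecules. For the complete step, it yields a reaction energy of -27.5 kcal/mol at ωB97M-V/def2-TZVP//B3LYP-D3(BJ)/def2-SVP in the gas phase, in electronic energy with zero-point energy, between the separate, relaxed molecules of the two sides.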